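I start with the drawing: `CC(C)[C:5]1=[CH:7][CH:1]=[CH:8][C@:2]1(C)[CH:6]=O>>CC(C)[C:5]1=[C:2](C)[C@@H:8]([CH:6]=O)[CH:1]=[CH:7]1`. The ring has five carbons. C2 carries a methyl group and the formyl carbon C6. C2 is bonded to C5, which bears an isopropyl group, and to C8, which bears one hydrogen. In the product C8 holds the formyl group and its hydrogen, and C2 keeps its methyl group. C6-C2 breaks and C6-C8 forms. The double bonds shift too: C2-C5 rises to a double bond, C7-C5 drops to a single bond, C1-C7 rises to a double bond and C8-C1 drops to a single bond.

As drawn, from left to right, this step is a [1,5]-sigmatropic shift of an acyl group around a cyclopentadiene ring.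

Before any number, I take up a forecaster's reasoning. The forecaster reasoned that the carbonyl of the migrating formyl group could interact with the ring during the shift. It reasoned that this would lower the barrier. The methyl group on C2 was thought to weaken the C6-C2 bond and favour departure of the formyl group. The forecaster assumed relief at the quaternary centre C2 as well. For the overall step the forecaster expected a downhill reaction. It reasoned that a methyl group on the double bond and the relief at C2 would bring this about. The forecaster thought the methyl-isopropyl contact in the product would offset part of it.

Now I need an energy. Here the level is ωB97M-V/def2-TZVP//B3LYP-D3(BJ)/def2-SVP in the gas phase, energies are told in electronic energy and a barrier is measured from the reactant at its lowest located minimum, save where something else is named. The calculation gives a barrier of 15.2 kcal/mol in electronic energy above the reactant at its lowest located minimum at ωB97M-V/def2-TZVP//B3LYP-D3(BJ)/def2-SVP in the gas phase. Concerning the height of the climb, the blind forecast of 19.0 kcal/mol for the barrier in electronic energy above the reactant at its lowest located minimum at ωB97M-V/def2-TZVP//B3LYP-D3(BJ)/def2-SVP in the gas phase proved 3.8 kcal/mol too high.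

That is one kind of energy, and I go on to the next. Zero-point energy comes in now, and I write down a barrier of 14.2 kcal/mol in electronic energy with zero-point energy above the reactant at its lowest located minimum at ωB97M-V/def2-TZVP//B3LYP-D3(BJ)/def2-SVP in the gas phase. Enthalpy comes next, with a barrier of 14.0 kcal/mol in enthalpy above the reactant at its lowest located minimum at ωB97M-V/def2-TZVP//B3LYP-D3(BJ)/def2-SVP in the gas phase. The free energy of activation is the free energy of the saddle point minus that of the reactant, with thermal terms and entropy included. The harmonic form stands at a barrier of 14.4 kcal/mol in free energy (harmonic, 1 atm) above the reactant at its lowest located minimum at ωB97M-V/def2-TZVP//B3LYP-D3(BJ)/def2-SVP in the gas phase. Treating the low modes after Grimme, I get a barrier of 14.4 kcal/mol in free energy (low modes after Grimme, 1 atm) above the reactant at its lowest located minimum at ωB97M-V/def2-TZVP//B3LYP-D3(BJ)/def2-SVP in the gas phase. I change the standard state and note a barrier of 14.4 kcal/mol in free energy (harmonic, 1 M) above the reactant at its lowest located minimum at ωB97M-V/def2-TZVP//B3LYP-D3(BJ)/def2-SVP in the gas phase. Both changes at once leave a barrier of 14.4 kcal/mol in free energy (low modes after Grimme, 1 M) above the reactant at its lowest located minimum at ωB97M-V/def2-TZVP//B3LYP-D3(BJ)/def2-SVP in the gas phase.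

Now I hold the structures fixed and change the level. Level after level on the same structures (the saddle point and the minima on both sides, from B3LYP-D3(BJ)/def2-SVP), the barrier in electronic energy above the reactant at its lowest located minimum in the gas phase reads 14.4 kcal/mol at B3LYP-D3(BJ)/def2-SVP, 14.1 kcal/mol at M06-2X/6-311+G(d,p), 14.9 kcal/mol at ωB97X-D/6-311+G(d,p), 14.9 kcal/mol at ωB97X-D/def2-SVP and 15.2 kcal/mol at ωB97M-V/def2-TZVP. I check each one against the level of the geometry. With B3LYP-D3(BJ)/def2-SVP as the reference, M06-2X/6-311+G(d,p)//B3LYP-D3(BJ)/def2-SVP moves the barrier, counted from the reactant at its lowest located minimum, by no more than 0.3 kcal/mol, in electronic energy in the gas phase: the two values count as about the same. Then, with B3LYP-D3(BJ)/def2-SVP as the reference, ωB97X-D/6-311+G(d,p)//B3LYP-D3(BJ)/def2-SVP moves the barrier, counted from the reactant at its lowest located minimum, by no more than 0.5 kcal/mol, in electronic energy in the gas phase: the two values count as about the same. Finally, with B3LYP-D3(BJ)/def2-SVP as the reference, ωB97X-D/def2-SVP//B3LYP-D3(BJ)/def2-SVP moves the barrier, counted from the reactant at its lowest located minimum, by no more than 0.5 kcal/mol, in electronic energy in the gas phase: the two values count as about the same.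

Last comes where the step leads. The path has a reaction energy of -0.3 kcal/mol in electronic energy between the minima at the two ends of the path at ωB97M-V/def2-TZVP//B3LYP-D3(BJ)/def2-SVP in the gas phase. The two species have a reaction energy of -0.3 kcal/mol in electronic energy between the reactant and the product, each at its lowest located minimum at ωB97M-V/def2-TZVP//B3LYP-D3(BJ)/def2-SVP in the gas phase. The geometry's level has a reaction energy of -0.2 kcal/mol in electronic energy between the minima at the two ends of the path at B3LYP-D3(BJ)/def2-SVP in the gas phase. The blind forecast of -4.0 kcal/mol for the reaction energy in electronic energy between the reactant and the product, each at its lowest located minimum at ωB97M-V/def2-TZVP//B3LYP-D3(BJ)/def2-SVP in the gas phase proved 3.7 kcal/mol too low.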